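Looking at `[H]/N=[C:8](\N=C)[C:9](=[O:3])[CH:7](C)C`, the forecaster thought at once of a carbonyl carbon squeezed out of a chain. Let us draw that on the board. C9 sits between C7, the carbon that bears a hydrogen and two methyl groups, and C8, the carbon that carries the two nitrogen substituents. The products are `[O+:3]#[C-:9]` and `[H]/N=[C:8](\N=C)[CH:7](C)C`. The bond C7-C9 breaks, the bond C9-C8 breaks, and the bond C7-C8 forms, so the isopropyl carbon ends up directly on C8 while C9 leaves with O3.

Now the reasoning from the structures alone. The forecaster reasoned that C7 should migrate reasonably well, since the migrating carbon was thought to develop cationic character that the two methyl groups could stabilise. It reasoned that the nitrogen lone pairs around C8 would help that carbon to accept the incoming bond. Against these helps, the forecaster argued that cutting two carbon-carbon bonds while making only one should be costly, and that an open-chain ketone would not give up carbon monoxide easily. From that weighing it guessed its barrier. On geometry, the forecaster pictured an uneven saddle point. It expected C7-C9 to be stretched further than C9-C8, because C7 would be the group on the move while C9 should cling to C8 for longer. Both bonds to C9 were expected to be clearly stretched, with the new bond still long. With both old bonds stretched and the new one incomplete, the forecaster concluded that the transition state would sit midway between the two ends.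

Let us now walk through the optimised structures, geometry to begin with. We start with C7-C9 at 1.52 Å at the reactant end of the path and C9-C8 at 1.54 Å. At the saddle point three of the four labelled atoms, C7, C8 and C9, form a ring, and O3 stands outside it. The migrating carbon's old bond appears there as C7-C9 at 2.34 Å at the transition state. On this distance, the forecast of 2.15 Å for C7-C9 is 0.19 Å shorter than the calculated value. Next we look at the other bond to the carbonyl carbon, and we find C9-C8 at 1.47 Å. The forecast of 1.95 Å for C9-C8 is 0.48 Å longer than the calculated value. The third side of the ring is the new bond, and the structure has C7-C8 at 2.15 Å, to be set beside C7-C8 at 1.52 Å at the product end of the path. The vibration that carries the system over the top is a single imaginary frequency of 545i cm-1, and in it C7-C8 makes up 54% of the stretching of the three forming and breaking bonds in the imaginary mode.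

How high is the climb? A word on conventions: barriers are counted from the minimum at the reactant end of the path; unless something else is named they are given in electronic energy, in the gas phase, at B3LYP-D3(BJ)/def2-SVP. The calculation gives a barrier of 80.1 kcal/mol in electronic energy above the minimum at the reactant end of the path at B3LYP-D3(BJ)/def2-SVP in the gas phase. For the height, then, the blind forecast of 60.0 kcal/mol for the barrier in electronic energy above the minimum at the reactant end of the path at B3LYP-D3(BJ)/def2-SVP in the gas phase lies 20.1 kcal/mol under the calculated value. The two ends of the path are separated by a reaction energy of 6.9 kcal/mol in electronic energy between the minima at the two ends of the path at B3LYP-D3(BJ)/def2-SVP in the gas phase.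

What remains is how far each bond has come at the top, and for that we need one more convention: by bond order is meant the Wiberg bond order in the IAO basis, by charge the IAO charge. At the saddle point we read C7-C9 with a bond order of 0.28 at the transition state, C9-C8 with a bond order of 1.03 and C7-C8 with a bond order of 0.30. Expressed as progress, C7-C9 has made 71% of its change in bond order, and C7-C8 has made 31% of its change in bond order. For the bond between the carbonyl carbon and the amidine carbon, C9-C8 has made -12% of its change in bond order. Over the whole set, on average the three forming and breaking bonds stand at 30% of their change in bond order. As to where the saddle point lies along the path, the blind forecast that the transition state would be central does not hold: this is an early transition state. For steps of this kind the more reliable ωB97M-V/def2-TZVP puts the reaction energy about 7 kcal/mol lower than B3LYP-D3(BJ)/def2-SVP does, which would make it about 0 kcal/mol for this step.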